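`CC[C:3]1=[CH:1][CH2:6][C:5](=O)[O:2][C@@H:8]1c1ccccc1`

Which bonds have to be made and broken among the labelled atoms C1, C3, C5, C6, C8 and O2 in `CC[C:3]1=[CH:1][CH2:6][C:5](=O)[O:2][C@@H:8]1c1ccccc1>>CC/[C:3]([CH:1]=[CH2:6])=[CH:8]/c1ccccc1.O=[C:5]=[O:2]`? The step drawn here, read from left to right, is a retro-hetero-Diels-Alder loss of carbon dioxide from a 3,6-dihydro-2-pyranone to a diene.

Start with the molecule on the left, `CC[C:3]1=[CH:1][CH2:6][C:5](=O)[O:2][C@@H:8]1c1ccccc1`. What do you see? You see a six-membered ring, and you can walk round it: C3, C1, C6, C5, O2, C8, and back to C3. C3 and C1 share the one carbon-carbon double bond of that ring. C3 carries an ethyl group, and C1 carries a single hydrogen. C6 is a methylene group bonded to C1 and C5. C5 is the carbonyl carbon of a cyclic ester: it has a double bond to an oxygen outside the ring and a single bond to the ring oxygen O2. C8 carries one hydrogen and a phenyl group, is bonded to O2 and C3, and is the one stereocentre of the molecule.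

Now, which bonds are lost? There are two: C6-C5 breaks and C8-O2 breaks. The ring is opened at two places, and C5 and O2 leave as one fragment with the carbonyl oxygen. What becomes of the four carbons that remain? C6-C1 rises to a double bond, C3-C8 rises to a double bond, and C1-C3 drops to a single bond. And in the small fragment? O2-C5 rises to a double bond.

On the right stand two molecules. In the open-chain diene `[CH2:6]=[CH:1]/[C:3](=[CH:8]\c1ccccc1)CC`, C6 is a methylene end, C3 bears the ethyl group, and C8 bears one hydrogen and the phenyl group and is no stereocentre any more. In carbon dioxide, `O=[C:5]=[O:2]`, C5 bears two double bonds to oxygen, and O2 is one of those oxygens.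

Both barriers count from the reactant at its lowest located minimum, at B3LYP-D3(BJ)/def2-SVP in the gas phase, with geometries and harmonic frequencies of that level; in this class one molecule passes through the saddle point. Zero-point energy is what a molecule's vibrations keep at absolute zero; a barrier takes in its change from starting point to saddle point. In electronic energy 38.6 kcal/mol, with zero-point energy 35.9 kcal/mol: this reaction's correction comes to -2.7 kcal/mol. 491 reactions of the class are counted: their median correction is -2.5 kcal/mol, and four of five run from -2.8 kcal/mol to -2.1 kcal/mol. Taking 2.5 kcal/mol off the electronic barrier of each of these reactions gave the one with zero-point energy to within 0.4 kcal/mol in at least four cases in five: the margin to keep. For this reaction the median correction gives 36.1 kcal/mol, the computed barrier 35.9 kcal/mol: a gap of 0.2 kcal/mol, inside the margin. B3LYP-D3(BJ)/def2-SVP puts this step's electronic barrier too low: on the same geometries ωB97M-V/def2-TZVP gives 46.7 kcal/mol.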